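Look at what is drawn before anything else: you have `C[S:5][O:1][C:9](C)(C)[C:8]#[C:6]c1c(F)c(F)c(F)c(F)c1F` and `CC[C:6]#[C:8][C:9](C)(C)[O:1][S:5]C`. Which groups sit where? In both molecules a sulfur atom, S5, carries a methyl group and is bound to O1. O1 is bound to C9, and C9 carries two methyl groups of its own. C9 is joined to the alkyne carbon C8, and C8 is triply bonded to C6. Now follow the pentafluorophenyl member through its step: `C[S:5][O:1][C:9](C)(C)[C:8]#[C:6]c1c(F)c(F)c(F)c(F)c1F>>C[S@@:5](=[O:1])[C:6](c1c(F)c(F)c(F)c(F)c1F)=[C:8]=[C:9](C)C`. The ethyl member is drawn the same way: `CC[C:6]#[C:8][C:9](C)(C)[O:1][S:5]C>>CC[C:6](=[C:8]=[C:9](C)C)[S@:5](C)=[O:1]`. What has to happen? C6-S5 forms and C9-O1 breaks, in the same step, C6-C8 drops from a triple to a double bond, and C8-C9 and O1-S5 each rise to a double bond. At the transition state the reacting atoms form a ring of five atoms. And what is changed between the two? One group, the one on C6: pentafluorophenyl in one member, ethyl in the other. That group stands on an atom that receives a new bond.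

What would you expect from the structures alone? The forecaster reasoned that sulfur would reach C6 with its lone pair. An ethyl group should offer mild donation and no conjugation. A pentafluorophenyl ring should pull electron density from the alkyne and make C6 a better acceptor for sulfur. That ring should also conjugate with the allene taking shape. The forecaster expected the pentafluorophenyl member to have the lower barrier and guessed a size for the gap between the two.

Energies are given in electronic energy at ωB97M-V/def2-TZVP//B3LYP-D3(BJ)/def2-SVP in the gas phase and a barrier is counted from the minimum at the reactant end of the path, unless something else is named. On the direction of the effect, the blind forecast that the pentafluorophenyl member would have the lower barrier does not hold: the barrier in electronic energy above the minimum at the reactant end of the path at ωB97M-V/def2-TZVP//B3LYP-D3(BJ)/def2-SVP in the gas phase for the ethyl member, 21.9 kcal/mol, is lower than that for the pentafluorophenyl member, 23.1 kcal/mol. The blind forecast of 3.0 kcal/mol for the gap by which the pentafluorophenyl member would lie below the other, both barriers taken in electronic energy above the minimum at the reactant end of the path at ωB97M-V/def2-TZVP//B3LYP-D3(BJ)/def2-SVP in the gas phase, came out 4.2 kcal/mol too large. Going from pentafluorophenyl to ethyl on C6, the barrier in electronic energy above the minimum at the reactant end of the path at ωB97M-V/def2-TZVP//B3LYP-D3(BJ)/def2-SVP in the gas phase of the ethyl member lies 1.2 kcal/mol below that of the pentafluorophenyl member.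

So what do the two transition states look like? You need a convention here: by bond order is meant the Wiberg bond order in the IAO basis, by charge the IAO charge, at B3LYP-D3(BJ)/def2-SVP. The transition state is central in both members. Start at C6, where the group sits, and ask about C6-S5. The two members are about the same in the share of its change in bond order that C6-S5 has made, the charge on C9 and the charge on S5, all at the transition state. The next bond to ask about is C9-O1. Here the share of its change in bond order that C9-O1 has made at the transition state of the ethyl member, 60%, is larger than that at the transition state of the pentafluorophenyl member, 54%. And the charges on the reacting atoms? At C6, the charge on C6 at the transition state of the ethyl member, -0.06 e, is more positive than that at the transition state of the pentafluorophenyl member, -0.09 e. At O1, the charge on O1 at the transition state of the pentafluorophenyl member, -0.67 e, is more positive than that at the transition state of the ethyl member, -0.70 e. Where does the step end? The reaction energy in electronic energy between the minima at the two ends of the path at ωB97M-V/def2-TZVP//B3LYP-D3(BJ)/def2-SVP in the gas phase for the pentafluorophenyl member, 0.5 kcal/mol, and that for the ethyl member, 0.4 kcal/mol, are about the same.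

What about the level that supplied the geometries? You then find a barrier of 19.7 kcal/mol in electronic energy above the minimum at the reactant end of the path at B3LYP-D3(BJ)/def2-SVP in the gas phase for the pentafluorophenyl member. Beside it stands a barrier of 19.1 kcal/mol in electronic energy above the minimum at the reactant end of the path at B3LYP-D3(BJ)/def2-SVP in the gas phase for the ethyl member.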